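`CC(C)(C)[C:7]([N:8](C)[CH2:5][CH:2]=[CH2:9])=[CH2:4]`

Two bonds carry this step. C4-C9 forms, and N8-C5 breaks. The starting material is `CC(C)(C)[C:7]([N:8](C)[CH2:5][CH:2]=[CH2:9])=[CH2:4]`. In it N8 holds a methyl group, the allyl chain that starts at C5, and C7, which also bears the tert-butyl group and the methylene end C4. The allyl chain runs from C5 through C2 to the terminal carbon C9.

Around the two main events the double bonds move. C4-C7 drops to a single bond. C7-N8 rises to a double bond. In the allyl part, C2-C9 drops to a single bond. C5-C2 rises to a double bond. What comes out is `CC(C)(C)/[C:7](=[N:8]\C)[CH2:4][CH2:9][CH:2]=[CH2:5]`, with a carbon-nitrogen double bond where the amine nitrogen used to be, and with a butenyl chain on C7 that ends in a new terminal alkene at C5.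

Counting the atoms involved, C4, C7, N8, C5, C2 and C9, gives the loop through which the bonds are passed around. At the saddle point the reacting atoms form a ring of six atoms, and its shape is a chair. The saddle point and the minima on both sides of it were optimised at B3LYP-D3(BJ)/def2-SVP, and every other level named below is a single point on those structures.

For anyone planning to use such a rearrangement, the practical question is the height of the climb. How high is the barrier at the level that gave the structures? What do the other two levels make of the same saddle point? By how much does each of them differ from the first?

A word on conventions: what follows is electronic energy at B3LYP-D3(BJ)/def2-SVP in the gas phase wherever nothing else is named, with each barrier counted from the reactant at its lowest located minimum.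

As for the climb, keeping the structures of the saddle point and of the minima on both sides as B3LYP-D3(BJ)/def2-SVP gave them, the barrier in electronic energy above the reactant at its lowest located minimum in the gas phase is 36.0 kcal/mol at B3LYP-D3(BJ)/def2-SVP, 34.9 kcal/mol at B3LYP-D3(BJ)/def2-TZVP and 39.2 kcal/mol at M06-2X/6-311+G(d,p).

The energy of the reaction as a whole comes next. With the level of the structures themselves, the calculation gives a reaction energy of -6.5 kcal/mol in electronic energy between the separate, relaxed molecules of the two sides at B3LYP-D3(BJ)/def2-SVP in the gas phase. The second level yields a reaction energy of -7.0 kcal/mol in electronic energy between the separate, relaxed molecules of the two sides at B3LYP-D3(BJ)/def2-TZVP//B3LYP-D3(BJ)/def2-SVP in the gas phase. With the third level comes a reaction energy of -5.7 kcal/mol in electronic energy between the separate, relaxed molecules of the two sides at M06-2X/6-311+G(d,p)//B3LYP-D3(BJ)/def2-SVP in the gas phase.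

Now the shifts in the barrier, in the same order of levels. In electronic energy in the gas phase, the change from B3LYP-D3(BJ)/def2-SVP to B3LYP-D3(BJ)/def2-TZVP//B3LYP-D3(BJ)/def2-SVP lowers the barrier, counted from the reactant at its lowest located minimum, by 1.1 kcal/mol. In electronic energy in the gas phase, the change from B3LYP-D3(BJ)/def2-SVP to M06-2X/6-311+G(d,p)//B3LYP-D3(BJ)/def2-SVP raises the barrier, counted from the reactant at its lowest located minimum, by 3.2 kcal/mol.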